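The forecaster reasoned from `C/[C:6](c1cccc([N+](=O)[O-])c1)=[S+:2]\[O-:5].CC(=O)[C:4]#[CH:8]>>CC(=O)[C:4]1=[CH:8][O:5][S:2][C@@:6]1(C)c1cccc([N+](=O)[O-])c1` that O5, with its formal negative charge, would be the nucleophilic end of the dipole. The step drawn here, read from left to right, is a 1,3-dipolar cycloaddition of a sulfine (a thiocarbonyl oxide) to an alkyne. Partner A is `C/[C:6](=[S+:2]\[O-:5])c1cccc([N+](=O)[O-])c1`, which bears S2, O5 and C6, and partner B is `[CH:8]#[C:4]C(C)=O`, which bears C4 and C8.

What can be read from the drawing alone? In partner A, C6 is double-bonded to S2, S2 is bonded to O5, and C6 also carries a methyl group and a ring bearing a nitro group. In partner B, C4 carries the acetyl group and C8 carries a hydrogen. On the product side, C4, C8, O5, S2 and C6 make a ring of five atoms. Two bonds form, C6-C4 and O5-C8, while C6-S2 drops to a single bond and C4-C8 drops from a triple to a double bond.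

That much is certain from the drawing, and the rest has to be estimated. The forecaster argued that the acetyl group would conjugate with the triple bond and make C8 its electrophilic end. It reasoned that O5-C8 should be the shorter of the two new bonds at the transition state. The forecaster judged that C6-C4 should stay longer because C6 is fully substituted and the match with C4 would be weaker. It also thought that the nitro group would do nothing to help that bond. For the height of the barrier, the forecaster reasoned from a reactive dipole meeting an activated alkyne. The forecaster concluded that the transition state should be central, with one bond developed and the other still long.

Each of these claims needs its own number, and geometry comes first. What separates the two carbons at the saddle point? The optimised structures have C6-C4 measuring 1.53 Å at the product end of the path and C6-C4 measuring 2.55 Å at the transition state. The forecast of 2.45 Å for C6-C4 is 0.10 Å shorter than the calculated value and counts as a hit.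

The oxygen-carbon contact is the next thing to measure. Here the same structures have O5-C8 measuring 1.33 Å at the product end of the path and O5-C8 measuring 1.85 Å at the transition state. The forecast of 2.05 Å for O5-C8 is 0.20 Å longer than the calculated value.

Distances alone leave a question open: how much bonding goes with them? By bond order is meant the Wiberg bond order in the IAO basis, by charge the IAO charge, at B3LYP-D3(BJ)/def2-SVP. At the saddle point the calculation has a C6-C4 bond order of 0.19 at the transition state and an O5-C8 bond order of 0.47. The bonds already present in the partners need checking too, and for them it has a C6-S2 bond order of 1.31, a C4-C8 bond order of 2.35 and an S2-O5 bond order of 1.07.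

How far along the path does that put the step? C6-C4 has covered 19% of the way to its product bond order, and O5-C8 has covered 40% of the way to its product bond order. The two forming bonds have made 29% of their change in bond order on average, and the computed structure has a synchronicity of 0.65 at the transition state. The blind forecast that the transition state would be central does not hold: the saddle point is early.

What happens to the charge on the two atoms of the oxygen-carbon contact? The calculation has O5 with a charge of -0.79 e at the reactant end of the path and O5 with a charge of -0.62 e at the transition state. For the carbon of that contact it has C8 with a charge of -0.15 e at the reactant end of the path and C8 with a charge of -0.07 e at the transition state.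

Which pairing of frontier orbitals lies closer in energy? The gap from the HOMO of partner A to the LUMO of partner B at B3LYP-D3(BJ)/def2-SVP, 4.8 eV, is larger than the gap from the HOMO of partner B to the LUMO of partner A at B3LYP-D3(BJ)/def2-SVP, 4.5 eV.

Energies remain, and they need a convention. Unless something else is named, an energy here is an electronic energy at ωB97M-V/def2-TZVP on geometries from B3LYP-D3(BJ)/def2-SVP in the gas phase, and a barrier is counted from the complex of the two partners. What separates the two ends of the path? The calculation arrives at a -47.0 kcal/mol reaction energy in electronic energy between the minima at the two ends of the path at ωB97M-V/def2-TZVP//B3LYP-D3(BJ)/def2-SVP in the gas phase.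

And what does it cost to reach the saddle point from the separated molecules, once the partners are bent into shape and allowed to interact? The 12.2 kcal/mol of electronic energy to distort partner A, the 9.0 kcal/mol of electronic energy to distort partner B and the electronic interaction energy of -17.8 kcal/mol between them add up to the barrier of 3.4 kcal/mol in electronic energy above the separated molecules at B3LYP-D3(BJ)/def2-SVP in the gas phase.

One last question remains, the one the estimate was about: how high is the climb from the complex? The answer is a barrier in electronic energy above the complex of the two partners at ωB97M-V/def2-TZVP//B3LYP-D3(BJ)/def2-SVP in the gas phase that comes to 24.0 kcal/mol. The blind forecast of 18.0 kcal/mol for the barrier in electronic energy above the complex of the two partners at ωB97M-V/def2-TZVP//B3LYP-D3(BJ)/def2-SVP in the gas phase lies 6.0 kcal/mol under the calculated value.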